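Let us start with what we can read off the board. The two sulfur compounds are `C/[C:7](CC#N)=[S+:5]\[O-:6]` and `C/[C:7](=[S+:5]\[O-:6])C1CC1`, and each meets the same partner, `N#C[C:8]#[C:3]C#N`. In both, C7 is double-bonded to S5, S5 carries O6, and the drawing puts a formal plus charge on S5 and a formal minus charge on O6. C7 also bears a methyl group and the one group we vary: a cyanomethyl group in one member, a cyclopropyl group in the other. In the partner, C8 and C3 share the triple bond, and each carries a cyano group.

Two bonds form, C7-C8 and O6-C3, and the product has a ring of five atoms: C7, S5, O6, C3 and C8. The varied group therefore sits directly on an atom that gains a bond. What does this one change do to the barrier? Does it reach the bond at C7 alone, or the other new bond as well? Where does the step end in each member?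

We begin with the energies. The level is ωB97M-V/def2-TZVP//B3LYP-D3(BJ)/def2-SVP in the gas phase and the energies are given in electronic energy, unless something else is named; a barrier is counted from the separated molecules. Now the barrier itself: from the cyanomethyl member to the cyclopropyl member the barrier in electronic energy above the separated molecules at ωB97M-V/def2-TZVP//B3LYP-D3(BJ)/def2-SVP in the gas phase goes down by 4.3 kcal/mol, from 19.3 kcal/mol to 15.0 kcal/mol.

Let us put the two transition states side by side. For the readings that come, the bond orders are of Wiberg's kind, in the IAO basis and the charges are IAO charges, at B3LYP-D3(BJ)/def2-SVP. As for where the two saddle points sit on the path, the transition state is early in both members.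

The varied group stands on C7. The bond to ask about is therefore C7-C8. How far has it come in each member? The calculation finds that the share of its change in bond order that C7-C8 has made at the transition state of the cyanomethyl member, 25%, is larger than that at the transition state of the cyclopropyl member, 18%. And what charge sits on the partner's end of that bond? Here the charge on C8 at the transition state of the cyclopropyl member, -0.16 e, is more negative than that at the transition state of the cyanomethyl member, -0.12 e.

O6 and C3 each sit two bonds away from C7 in the product. What about O6-C3, and the charges on the other reacting atoms? For these, the two members are about the same in the share of its change in bond order that O6-C3 has made, the charge on C7, the charge on O6 and the charge on C3, all at the transition state. Within the cyclopropyl member, O6-C3 is further along than C7-C8 at the transition state of the cyclopropyl member.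

Now the far side of the step, where the ring is closed. Comparing the products, the reaction energy in electronic energy between the separate, relaxed molecules of the two sides at ωB97M-V/def2-TZVP//B3LYP-D3(BJ)/def2-SVP in the gas phase for the cyclopropyl member, -52.6 kcal/mol, is lower than that for the cyanomethyl member, -51.4 kcal/mol.

Back at the barriers, the barrier in electronic energy above the separated molecules at B3LYP-D3(BJ)/def2-SVP in the gas phase for the cyanomethyl member, 10.3 kcal/mol, is higher than that for the cyclopropyl member, 6.1 kcal/mol.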